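The reactant is one open chain: a central carbon carries a diazene arm, a primary amino group and a tertiary nitrogen, and that nitrogen also holds an amino group and a vinyl group.

`[H]/N=N/[CH:6]([NH2:7])[N:5](N)[CH:1]=[CH2:8]>>[H]/N=N/[CH:6]=[N:7]/[H].N/[N:5]=[CH:1]\[CH3:8]`

On the product side there are two molecules, an imine still bearing the diazene arm and a hydrazone with a new methyl group. C8-H7 forms, while H7-N7 and N5-C6 break. In the computed path at the product end of the path the product molecules lie side by side in one complex.

The IAO charges on the named atoms, at B3LYP-D3(BJ)/def2-SVP, in e, each at the reactant end of the path, at the transition state and at the product end: H7 0.24, 0.23, 0.14; N7 -0.55, -0.39, -0.38; C6 0.18, 0.11, 0.13; N5 -0.13, -0.20, -0.18; C1 -0.05, -0.02, -0.05; C8 -0.38, -0.45, -0.42.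

N7 is the nitrogen of the primary amino group on the central carbon, the one that gives up H7 and ends as the imine nitrogen, and among the named atoms N7 has become more positive by 0.16 e on the way to the transition state, more than any other. By the transition state the larger part of the shift in charge on the named atoms has taken place.

Bond by bond, the Wiberg order (IAO basis, at B3LYP-D3(BJ)/def2-SVP) at the reactant end of the path, the transition state, the product end: C8-H7 0.00, 0.27, 0.94; H7-N7 0.92, 0.61, 0.00; N5-C6 0.95, 0.16, 0.00; C6-N7 1.03, 1.46, 1.95; C1-N5 1.10, 1.49, 1.82; C8-C1 1.86, 1.36, 1.03.

N5-C6 is the link between the tertiary nitrogen and the central carbon, the bond whose cleavage splits the chain into two molecules. C8-H7 joins the travelling hydrogen to the terminal carbon of the vinyl group. At the six-membered ring of reacting atoms, among the bonds that form or break the one furthest along at the transition state is N5-C6, which breaks, at 83% of its change in bond order; the one least far along is C8-H7, which forms, at 29%. A synchronicity of 1 would mean that the bonds that form or break (C8-H7, H7-N7 and N5-C6) have all gone through the same share of their change in bond order at the transition state; it is 0.64, and the bonds that only change their order are not counted in it.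

Reactant end of the path, transition state, product end: in that order, the sum of the Wiberg orders of the changing bonds that end at one atom: N7 (H7-N7 and C6-N7): 1.95, 2.07, 1.95, the transition state's the highest of the three.

For this fragmentation of the chain at its central carbon the calculation gives a barrier in electronic energy above the minimum at the reactant end of the path at ωB97M-V/def2-TZVP//B3LYP-D3(BJ)/def2-SVP in the gas phase that comes to 45.3 kcal/mol.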